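`C/[N+:5]([CH2-:7])=[CH:2]/C#N.O=[N+]([O-])[CH:3]=[CH2:9]`

Start with what both reactions share. One partner is the same ylide, `C/[N+:5]([CH2-:7])=[CH:2]/C#N`, with a methylene end C7 and a carbon C2 that carries the cyano group, both joined to N5. The other partner is an alkene with carbons C3 and C9. In both cases C2-C3 forms and C7-C9 forms, and a five-membered ring with one nitrogen results. Both saddle points are exo.

What is changed? Only the group on C3 of the alkene. In the nitro member the alkene is `[CH2:9]=[CH:3][N+](=O)[O-]`, in the methyl member it is `[CH2:9]=[CH:3]C`. The varied group sits directly on an atom that takes up a new bond. You can now put the questions. What does the swap do to the barrier? What does it do to the bond at C3, and what to the bond at the other end?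

Before any energy, note the convention: barriers are counted from the separated molecules; unless something else is named they are given in electronic energy, in the gas phase, at ωB97M-V/def2-TZVP//B3LYP-D3(BJ)/def2-SVP. In the calculation, from the methyl member to the nitro member the barrier in electronic energy above the separated molecules at ωB97M-V/def2-TZVP//B3LYP-D3(BJ)/def2-SVP in the gas phase goes down by 4.3 kcal/mol, from 3.4 kcal/mol to -0.9 kcal/mol.

Now look at the saddle points. The group stands on C3. The bond to ask about at once is C2-C3, and here C2-C3 at the transition state of the nitro member, 2.76 Å, is longer than that bond at the transition state of the methyl member, 2.62 Å. And the remote bond, at the unsubstituted C9? There C7-C9 at the transition state of the methyl member, 2.26 Å, is shorter than that bond at the transition state of the nitro member, 2.34 Å. Within the nitro member, C7-C9 at the transition state of the nitro member, 2.34 Å, is shorter than C2-C3, 2.76 Å. Within the methyl member, C7-C9 at the transition state of the methyl member, 2.26 Å, is shorter than C2-C3, 2.62 Å.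

How far have the new bonds come? A word on the measure: bond orders are Wiberg bond orders in the IAO basis, at B3LYP-D3(BJ)/def2-SVP. By that measure, the mean share of their change in bond order that the two forming bonds have made at the transition state of the nitro member, 16%, is smaller than that at the transition state of the methyl member, 27%, and the transition state is early in both members. How evenly do the bonds change? The computed answer is that the synchronicity at the transition state of the methyl member, 0.82, is larger than that at the transition state of the nitro member, 0.65.

Where does the step end? For the products, the reaction energy in electronic energy between the separate, relaxed molecules of the two sides at ωB97M-V/def2-TZVP//B3LYP-D3(BJ)/def2-SVP in the gas phase for the methyl member, -62.6 kcal/mol, and that for the nitro member, -63.2 kcal/mol, are about the same.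

And the C2-C3 distance beside the barrier?

In this pair the lower barrier in electronic energy above the separated molecules at ωB97M-V/def2-TZVP//B3LYP-D3(BJ)/def2-SVP in the gas phase goes with the longer C2-C3 distance at the transition state.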